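`C/[N:8]=[C:5](\C)[N:2](O)[C:4](C)=O`

The bonds to be made and broken, C4-N8 and N2-C4, belong to this reaction: `C/[N:8]=[C:5](\C)[N:2](O)[C:4](C)=O>>C[N:8]([C:4](C)=O)/[C:5](C)=[N:2]/O`. A class here gathers steps in which the same bonds change; in this step a carbon-nitrogen bond forms, a carbon-nitrogen bond breaks, a carbon-nitrogen single bond becomes a double bond and a carbon-nitrogen double bond becomes a single bond; its fellow members are steps that start from one molecule, from two public data sets, recomputed here. The class takes in which changing bonds share an atom and leaves out all else in a structure; in size the members go up to 9 non-hydrogen atoms. The starting molecule is an open chain with no ring. The carbon C5 carries a methyl group, a double bond to N8 and a single bond to N2. N8 carries one further group, a methyl group. N2 has three single bonds: to C5, to the oxygen of a hydroxyl group and to C4. C4 is the carbon of an acetyl group, with a methyl group and a double bond to oxygen. The acetyl group starts on N2, and N8 has no such group. Both nitrogens are bonded to C5, so C4 shifts between two atoms with one atom between them. In this step C4-N8 forms, N2-C4 breaks, N2-C5 rises to a double bond and C5-N8 drops to a single bond. At the saddle point the reacting atoms N2, C4, N8 and C5 form a ring of four atoms. In the product N8 now bears the acetyl group, its methyl group and C5, all through single bonds, and N2 now bears the hydroxyl group and a double bond to C5. Gas phase, electronic energies, barriers from the minimum at the reactant end of the path; the geometries come from B3LYP-D3(BJ)/def2-SVP. This step's barrier reads 23.0 kcal/mol at B3LYP/def2-SVP and 22.7 kcal/mol at B3LYP-D3(BJ)/def2-SVP, a move by -0.3 kcal/mol. Of its class 83 steps are computed alike: for them that move has a median of 0.0 kcal/mol, and eight of ten lie between -0.8 kcal/mol and +0.7 kcal/mol: this step lies inside that span. In the median the class hardly moves, by 0.0 kcal/mol: what matters is the allowance; for a next step computed alike expect the barrier at B3LYP-D3(BJ)/def2-SVP within 0.8 kcal/mol of its barrier at B3LYP/def2-SVP plus the class's median: it held in eight of ten or more of these steps. Taken as it is, this step's barrier at B3LYP/def2-SVP misses the one at B3LYP-D3(BJ)/def2-SVP by 0.3 kcal/mol; with the median added the sum reads 23.0 kcal/mol and misses by 0.3 kcal/mol: within the allowance. This step belongs to the 83 steps counted.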